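The bonds to be made and broken are read off the labelled reaction `CC(C)(C)O[C:7](/[CH:3]=[N:1]/C)=[N+:9]=[N-:4]>>CC(C)(C)O[c:7]1[cH:3][n:1](C)[n:4][n:9]1`. As drawn, from left to right, this step is a ring closure of an alpha-diazoimine to a 1,2,3-triazole.

The reactant is an open chain whose reacting atoms run N1, C3, C7, N9, N4, in that order. N1 is the imine nitrogen at one end of this chain, and N4 is the terminal nitrogen of the diazo group at the other end. One new bond is needed: N1-N4 forms, joining the two ends, so a ring of five atoms closes. No bond of the chain is lost altogether, and every atom of the reactant is found in the product. The other changes are changes of bond order. In the reactant, N1-C3 is the double bond of the imine; in a Kekulé drawing of the triazole, N1-C3 drops to a single bond. C3-C7 is a single bond in the reactant; in that same drawing, C3-C7 rises to a double bond, and C7-N9, a double bond in the reactant, drops to a single bond. N9-N4 belongs to the diazo group in the reactant and to the ring in the product, and N4 is the atom that it shares with the new bond N1-N4.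

The formal charges are also read from the drawing. The diazo group bears a positive charge on N9 and a negative charge on N4, and the molecule as a whole is neutral. The triazole is drawn with no formal charges. N1 has two neighbours in the reactant and three in the product, and N4 goes from one neighbour to two.

The reacting atoms carry three kinds of substituent. C7, the diazo carbon, bears a tert-butoxy group through its oxygen, and this group stays on C7 in the product, where C7 is a ring carbon bonded to C3 and N9. N1 bears a methyl group, which in the product stands on a ring nitrogen bonded to C3 and N4. C3 bears one hydrogen in both structures and stands in the ring between the two substituted atoms, N1 and C7. N9 and N4 bear no substituent. In the product, N4 lies between N1 and N9, so the three nitrogens form an unbroken run of the ring.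

A bond's progress is the share made of its change in Wiberg bond order from end to end of the path; the energies, electronic, in the gas phase, at B3LYP-D3(BJ)/def2-SVP, count from the minimum at the reactant end of the path. The step has a barrier of 6.1 kcal/mol and a reaction energy of -30.2 kcal/mol. The saddle point in numbers: N1-N4 2.37 Å (bond order 0.28). 17%: so far the forming bond has come at the saddle point; over 54 steps of the class, computed alike, the median is 20%, and the middle eight tenths run from 16% to 23%: this step lies at the lower edge of that span. Cut in two at their median reaction energy, -22.4 kcal/mol, these steps part so: the more downhill half has its saddle points at a median of 19%, the other half at 21%: in this class the bonds have come less far at the saddle points of the more downhill steps; this step is of the more downhill half. Its class beside two others computed alike, in the order of their median reaction energies; each gives that median and the median of how far the bonds have come at the saddle points: 222 steps of the kind a diimide reduction of an alkene: -71.4 kcal/mol, 21%; this step's own class, 54 steps: -22.4 kcal/mol, 20%; 71 steps of the kind a 1,3-dipolar cycloaddition of nitrous oxide to an alkene: +0.9 kcal/mol, 42%. At the more reliable ωB97M-V/def2-TZVP the median reaction energy for the 1,3-dipolar cycloaddition of nitrous oxide to an alkene would be about -5 kcal/mol in place of +0.9 kcal/mol, so over half of the steps counted for it are downhill, not uphill.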